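`CC(C)(C)O/[CH:1]=[CH:7]/[O:9][CH2:5]/[CH:3]=[CH:2]\C`

Two bonds define this rearrangement: C1-C2 forms and O9-C5 breaks. The starting material is `CC(C)(C)O/[CH:1]=[CH:7]/[O:9][CH2:5]/[CH:3]=[CH:2]\C`, in which O9 joins the methylene carbon C5 of a butenyl group to the vinylic carbon C7. C7 is doubly bonded to C1, and C1 carries the tert-butoxy group. On the other side of O9, C5 is bonded to C3, and C3 is doubly bonded to C2, which bears a methyl group. The chain C1, C7, O9, C5, C3, C2 therefore holds six atoms, with a double bond at each end and the carbon-oxygen single bond in the middle. In the product `CC(C)(C)O[C@@H:1]([C@@H:2](C)[CH:3]=[CH2:5])[CH:7]=[O:9]` the pattern is shifted by one position. C1-C7 drops to a single bond. C3-C2 drops to a single bond. C7-O9 rises to a double bond, which gives the aldehyde. C5-C3 rises to a double bond, which gives the terminal vinyl group. C1 and C2 both become stereocentres, joined to each other.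

At the transition state the reacting atoms form a ring of six atoms, in a chair shape. Several things remain open. Does the path run through an intermediate? Where on it does the transition state lie? How high is it? Do the new carbon-carbon bond and the old carbon-oxygen bond change together, or one after the other?

Two conventions come in at this point. For the bonding, the charges are IAO charges and the bond orders are of Wiberg's kind, in the IAO basis. For the energies, unless something else is named, an energy here is an electronic energy at B3LYP-D3(BJ)/def2-SVP in the gas phase, and a barrier is counted from the minimum at the reactant end of the path. On the number of stages, the path runs in one stage. As for the saddle point, the transition state comes at 38% of the stretch of the path in which the bonds change. Its height comes out as a barrier of 20.6 kcal/mol in electronic energy above the minimum at the reactant end of the path at B3LYP-D3(BJ)/def2-SVP in the gas phase. A single-point energy on the same geometry yields a barrier of 27.7 kcal/mol in electronic energy above the minimum at the reactant end of the path at ωB97M-V/def2-TZVP//B3LYP-D3(BJ)/def2-SVP in the gas phase.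

The thing to look at beyond the saddle point is the pair of distances across the ring, from C1 to C2 on one side and from O9 to C5 on the other. In the calculation, at 52% of the stretch of the path in which the bonds change the electronic energy at B3LYP-D3(BJ)/def2-SVP in the gas phase is 18.8 kcal/mol above the minimum at the reactant end of the path, with C1-C2 at 2.29 Å (bond order 0.40), O9-C5 at 2.15 Å (0.23). What remains to be seen is where the same two contacts stand close to the product end, and where the energy lies there with respect to the starting minimum. There, at 96% of that stretch the energy is -2.9 kcal/mol, with C1-C2 at 1.71 Å (bond order 0.85), O9-C5 at 2.52 Å (0.03). The question of sequence is left, and the computed bond orders settle it: along the path C1-C2 lags behind O9-C5.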